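All right, here is the step on the board, `O=Cc1cccc([C:6]2=[CH:9][C:5](=[O:8])[C:7](=[O:1])[O:10]2)c1>>O=Cc1cccc([C:6]([CH:9]=[C:5]=[O:8])=[O:10])c1.[C-:7]#[O+:1]`, and two bonds have to break: O10-C7 and C7-C5. No bond forms as drawn. C7 departs with O1 as carbon monoxide, and C7-O1 rises to a triple bond. In the remaining chain, O10-C6 gains double-bond character, C9-C6 drops to a single bond, and C5-C9 rises to a double bond. The ring we start from holds five atoms, and the organic product as drawn has no such ring. No bond of the aldehyde changes, and the benzene ring stays as it is.

As drawn, from left to right, this step is a loss of carbon monoxide from a furan-2,3-dione to an alpha-oxoketene.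

Let us ask what is open. How high is the barrier of this step? When we say "the barrier", which number do we mean, given that one saddle point can be quoted in several ways? How far does the number move with the kind of energy, and how far with the level?

What follows is electronic energy at ωB97M-V/def2-TZVP on geometries from B3LYP-D3(BJ)/def2-SVP in the gas phase wherever nothing else is named, with each barrier counted from the reactant at its lowest located minimum. For the saddle point of this step, the calculation gives a 27.5 kcal/mol barrier in electronic energy above the reactant at its lowest located minimum at ωB97M-V/def2-TZVP//B3LYP-D3(BJ)/def2-SVP in the gas phase.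

Now we walk through the kinds of energy, one at a time. With zero-point energy we write a 24.8 kcal/mol barrier in electronic energy with zero-point energy above the reactant at its lowest located minimum at ωB97M-V/def2-TZVP//B3LYP-D3(BJ)/def2-SVP in the gas phase. Seen from the level of the geometries, going from electronic energy to electronic energy with zero-point energy at B3LYP-D3(BJ)/def2-SVP in the gas phase lowers the barrier, counted from the reactant at its lowest located minimum, by 2.7 kcal/mol. Moving on to enthalpy, we have a 25.5 kcal/mol barrier in enthalpy above the reactant at its lowest located minimum at ωB97M-V/def2-TZVP//B3LYP-D3(BJ)/def2-SVP in the gas phase.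

The free energy of activation is the free energy of the saddle point minus that of the reactant, the quantity that transition state theory connects to a rate constant. With harmonic modes, the board carries a 23.5 kcal/mol barrier in free energy (harmonic, 1 atm) above the reactant at its lowest located minimum at ωB97M-V/def2-TZVP//B3LYP-D3(BJ)/def2-SVP in the gas phase. Switching the standard state, we write a 23.5 kcal/mol barrier in free energy (harmonic, 1 M) above the reactant at its lowest located minimum at ωB97M-V/def2-TZVP//B3LYP-D3(BJ)/def2-SVP in the gas phase. Treating the low modes after Grimme, we have a 23.9 kcal/mol barrier in free energy (low modes after Grimme, 1 atm) above the reactant at its lowest located minimum at ωB97M-V/def2-TZVP//B3LYP-D3(BJ)/def2-SVP in the gas phase. In the same treatment at the molar standard state, we arrive at a 23.9 kcal/mol barrier in free energy (low modes after Grimme, 1 M) above the reactant at its lowest located minimum at ωB97M-V/def2-TZVP//B3LYP-D3(BJ)/def2-SVP in the gas phase. On the level of the geometries, going from electronic energy to free energy (low modes after Grimme, 1 M) at B3LYP-D3(BJ)/def2-SVP in the gas phase lowers the barrier, counted from the reactant at its lowest located minimum, by 3.6 kcal/mol.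

Next we hold the structures still and change only the level. Keeping the structures of the saddle point and of the minima on both sides as B3LYP-D3(BJ)/def2-SVP gave them, the barrier in electronic energy above the reactant at its lowest located minimum in the gas phase is 27.5 kcal/mol at B3LYP-D3(BJ)/def2-SVP, 33.7 kcal/mol at PBE0-D3(BJ)/def2-SVP, 32.2 kcal/mol at ωB97X-D/def2-SVP, 29.3 kcal/mol at ωB97X-D/def2-TZVP and 27.5 kcal/mol at ωB97M-V/def2-TZVP. Three of these numbers can be set against the level that supplied the geometries. Starting with the first, in electronic energy in the gas phase, the change from B3LYP-D3(BJ)/def2-SVP to PBE0-D3(BJ)/def2-SVP//B3LYP-D3(BJ)/def2-SVP raises the barrier, counted from the reactant at its lowest located minimum, by 6.2 kcal/mol. Next, in electronic energy in the gas phase, the change from B3LYP-D3(BJ)/def2-SVP to ωB97X-D/def2-SVP//B3LYP-D3(BJ)/def2-SVP raises the barrier, counted from the reactant at its lowest located minimum, by 4.7 kcal/mol. Finally, in electronic energy in the gas phase, the change from B3LYP-D3(BJ)/def2-SVP to ωB97X-D/def2-TZVP//B3LYP-D3(BJ)/def2-SVP raises the barrier, counted from the reactant at its lowest located minimum, by 1.8 kcal/mol.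

Where does the step lead? The path ends with a reaction energy of 17.9 kcal/mol in electronic energy between the minima at the two ends of the path at B3LYP-D3(BJ)/def2-SVP in the gas phase. The step closes with a reaction energy of 11.4 kcal/mol in electronic energy between the minima at the two ends of the path at ωB97M-V/def2-TZVP//B3LYP-D3(BJ)/def2-SVP in the gas phase.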